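Two bonds have to be made in `[CH:5]#[N+:9][CH2-:3].COC(=O)C[C:1]#[CH:4]>>COC(=O)C[C:1]1=[CH:4][CH:5]=[N:9][CH2:3]1`: C5-C4 and C3-C1, and nothing is drawn as breaking. In `[CH:5]#[N+:9][CH2-:3]`, N9 stands between two carbon ends, C5 with its one hydrogen and the methylene C3. The alkyne `[CH:4]#[C:1]CC(=O)OC` brings the terminal C4 and C1, which carries the side chain with the ester group. C5 bonds to C4 and C3 to C1, so a five-membered ring closes through C1, C4, C5, N9 and C3. C4-C1, triple in the alkyne, drops to a double bond in the ring, and C5-N9 also drops from triple to double. As drawn, from left to right, this step is a 1,3-dipolar cycloaddition of a nitrile ylide to an alkyne.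

Anyone planning to make this ring wants to know how high the barrier is, and how much that number depends on the level behind it. The saddle point and the minima on both sides were optimised at B3LYP-D3(BJ)/def2-SVP in gas phase, and every other level here is a single point on those structures. How high is the barrier, what do the other levels give, and how far does each stand from the geometry's own level? Energies are given in electronic energy at B3LYP-D3(BJ)/def2-SVP in the gas phase and a barrier is counted from the separated molecules, unless something else is named.

The climb to the saddle point comes to a barrier of 5.7 kcal/mol at B3LYP-D3(BJ)/def2-SVP in the gas phase, in electronic energy, above the separated molecules. The next level keeps the functional and swaps the basis set. That single point gives a barrier of 4.2 kcal/mol at B3LYP-D3(BJ)/6-31G(d)//B3LYP-D3(BJ)/def2-SVP in the gas phase, in electronic energy, above the separated molecules. Then the basis set stays and the functional is swapped. This single point gives a barrier of 6.4 kcal/mol at M06-2X/6-31G(d)//B3LYP-D3(BJ)/def2-SVP in the gas phase, in electronic energy, above the separated molecules.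

Now the other end of the step, the ring against the two starting molecules. The geometry's own level gives a reaction energy of -95.0 kcal/mol at B3LYP-D3(BJ)/def2-SVP in the gas phase, in electronic energy, between the separate, relaxed molecules of the two sides. The basis set swap brings a reaction energy of -98.9 kcal/mol at B3LYP-D3(BJ)/6-31G(d)//B3LYP-D3(BJ)/def2-SVP in the gas phase, in electronic energy, between the separate, relaxed molecules of the two sides. The functional swap brings a reaction energy of -101.2 kcal/mol at M06-2X/6-31G(d)//B3LYP-D3(BJ)/def2-SVP in the gas phase, in electronic energy, between the separate, relaxed molecules of the two sides.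

Back to the barrier, level by level, in the same order. Going from B3LYP-D3(BJ)/def2-SVP to B3LYP-D3(BJ)/6-31G(d)//B3LYP-D3(BJ)/def2-SVP, in electronic energy in the gas phase, lowers the barrier, counted from the separated molecules, by 1.5 kcal/mol. Now the remaining level. Going from B3LYP-D3(BJ)/def2-SVP to M06-2X/6-31G(d)//B3LYP-D3(BJ)/def2-SVP, in electronic energy in the gas phase, moves the barrier, counted from the separated molecules, by 0.7 kcal/mol: the two values count as about the same.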